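`N[C:8](N)=[NH:6].C[CH:2]=[CH2:3]`
`N=[C:8](N)[NH2:10].C=[CH:2]C`

In guanidine, `N=[C:8](N)[NH2:9]`, C8 carries one imine nitrogen and two amino groups. The imine nitrogen is labelled N6 where it reacts, and the amino nitrogens are labelled N9 and N10. In propene, `C=[CH:2]C`, the central alkene carbon C2 carries a methyl group and the hydrogen H2, and it is doubly bonded to the methylene end, labelled C3 where it reacts.

Four channels are told here. Channel 1, `N=[C:8](N)[NH2:9].C=[CH:2]C>>[H]/N=[C:8](/N)[C:2](=C)C.[NH3:9]`, joins C2 to C8: C2-C8 and H2-N9 form, C2-H2 and C8-N9 break, and ammonia, `N`, appears beside `[H]/N=C(/N)C(=C)C`. Channel 3, `N=[C:8](N)[NH2:10].C=[CH:2]C>>[H]/N=[C:8](\N)[C:2](=C)C.[NH3:10]`, is the same exchange at the other amino group: C2-C8 and H2-N10 form, C2-H2 and C8-N10 break, and its product `[H]/N=C(\N)C(=C)C` differs from that of channel 1 in how the imine hydrogen is drawn. Channel 2, `N=[C:8](N)[NH2:10].C[CH:2]=[CH2:3]>>[H]/N=[C:8](\N)[C@H:2](C)[CH2:3][NH2:10]`, keeps every heavy atom in one molecule: C2-C8 and C3-N10 form, C8-N10 breaks, and C2-C3 drops to a single bond. Channel 4, `N[C:8](N)=[NH:6].C[CH:2]=[CH2:3]>>C[C@H:2]1[NH:6][C:8](N)(N)[CH2:3]1`, uses the imine instead: C3-C8 and C2-N6 form, C2-C3 and C8-N6 drop to single bonds, and the product holds a four-membered ring. In all four channels the reacting atoms form a ring of four atoms at the transition state.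

The forecaster reasoned that channel 4 should have the smallest barrier, because it would spend only two pi bonds and break no sigma bond. The forecaster argued that channels 1 and 3 should need less than a channel with two heavy atoms moving, because a small hydrogen would sit comfortably at a corner of the ring. The forecaster thought that channel 1 would lie just below channel 3, in the mistaken belief that its imine hydrogen would stand away from the propenyl group; in its drawn product the two are on the same side of the imine double bond. The forecaster expected that channel 2 would have the largest barrier, since two heavy atoms would have to migrate and the amino nitrogen would be a poor leaving group.

Energies are given in electronic energy at B3LYP-D3/TZVP in the gas phase, unless something else is named, and a barrier is counted from the separate reactants, each as the data set optimised it on its own. The energies are the RGD1 data set's own, at B3LYP-D3/TZVP; the set assigned each saddle point to its reaction with a trained classifier and reports no path followed from any of them at a DFT level; bond orders and charges are ours, at B3LYP-D3(BJ)/def2-SVP on the data set's geometries. The blind forecast that the barriers would rise in the order channel 4, channel 1, channel 3 and channel 2 does not hold: in rising order of the barrier in electronic energy at B3LYP-D3/TZVP in the gas phase (above the separate reactants, each as the data set optimised it on its own): channel 4, 55.4 kcal/mol; channel 2, 64.5 kcal/mol; channel 3, 77.2 kcal/mol; channel 1, 79.9 kcal/mol.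

Bond orders are Wiberg bond orders in the IAO basis and charges are IAO charges, at B3LYP-D3(BJ)/def2-SVP on the data set's geometries. Take channel 1, whose ring holds C2, H2, N9 and C8: on average the four forming and breaking bonds stand at 53% of their change in bond order at the transition state of channel 1. Within that ring, H2-N9 is further along than C2-C8 at the transition state of channel 1, and at the transition state of channel 1, C8-N9 is less advanced than C2-H2. The transition state of channel 1 is central.

Channel 3 has N10 at the corner that N9 holds in channel 1: on average the four forming and breaking bonds stand at 52% of their change in bond order at the transition state of channel 3. Its ring shows the same two relations: H2-N10 is further along than C2-C8 at the transition state of channel 3, and C2-H2 is further along than C8-N10 at the transition state of channel 3. The transition state of channel 3 is central.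

Channel 2 has C2, C3, N10 and C8 in its ring: on average the three forming and breaking bonds stand at 39% of their change in bond order at the transition state of channel 2. The nitrogen N10 belongs to two of these bonds, and at the transition state of channel 2, C3-N10 is further along than C8-N10. The transition state of channel 2 is early.

Channel 4 has C2, C3, C8 and N6 in its ring: on average the two forming bonds stand at 45% of their change in bond order at the transition state of channel 4, and C2-N6 is further along than C3-C8 at the transition state of channel 4. The transition state of channel 4 is central.

Of the two channels that add across C2-C3, the barrier in electronic energy at B3LYP-D3/TZVP in the gas phase (above the separate reactants, each as the data set optimised it on its own) of channel 4 lies 9.1 kcal/mol below that of channel 2. No winner is named among these channels: the data set holds further channels from this reactant that are not told here.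

One further figure sets the four saddle points side by side: in rising order of the synchronicity at the transition state: channel 4, 0.27; channel 3, 0.67, and channel 1, 0.70, about the same; channel 2, 0.81. The charges offer another view of the rings. The alkene carbon partnered with C8 carries -0.29 e on C2 at the transition state of channel 1, -0.29 e on C2 at the transition state of channel 2 and -0.77 e on C3 at the transition state of channel 4. C8 itself carries 0.35 e on C8 at the transition state of channel 1, 0.34 e on C8 at the transition state of channel 2 and 0.46 e on C8 at the transition state of channel 4.

Now the two sides of each channel: in rising order of the reaction energy in electronic energy at B3LYP-D3/TZVP in the gas phase (between the molecules of the two sides, each as the data set optimised it on its own): channel 2, -12.8 kcal/mol; channel 1, -0.4 kcal/mol, and channel 3, -0.4 kcal/mol, about the same; channel 4, 5.6 kcal/mol. Does the reaction energy go along with the barrier here?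

Among the four channels, in three of the five pairs that differ in both, the lower barrier in electronic energy at B3LYP-D3/TZVP in the gas phase goes with the higher reaction energy, in the other two with the lower: the two do not go one way together; in one further pair the barrier differs though the reaction energy does not.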